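`c1coc(C[C:8](Cc2ccco2)=[O+:6][O-:9])c1`

Carbon C8 carries two methylene groups, each bonded to a furan ring, and a double bond to O6. O6 bears a positive formal charge and is bonded to the terminal oxygen O9, which bears a negative one. The step under study is `c1coc(C[C:8](Cc2ccco2)=[O+:6][O-:9])c1>>c1coc(C[C:8]2(Cc3ccco3)[O:9][O:6]2)c1`. The step drawn here, read from left to right, is a closure of a carbonyl oxide to a dioxirane. C8-O9 forms, and C8-O6 drops to a single bond. The drawn product has a three-membered ring.

The forecaster reasoned that O9 would have to swing in toward C8 at the cost of the conjugation in the carbon-oxygen-oxygen unit. The two groups on C8 were expected to stabilize positive character at that carbon in the open form. That should raise the barrier slightly above that of an unsubstituted carbonyl oxide. The forecaster reasoned that the methylene beside each furan ring would leave the rings acting as mere alkyl groups. The forecaster argued that the ring closure would trade a weak delocalized oxygen-oxygen arrangement for two ordinary carbon-oxygen single bonds. Such an exchange should run clearly downhill. The alkyl groups were expected to stabilize the open form more than the ring. The energy released should then be somewhat smaller than for the parent system.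

Energies are given in electronic energy at ωB97M-V/def2-TZVP//B3LYP-D3(BJ)/def2-SVP in the gas phase, unless something else is named, and a barrier is counted from the reactant at its lowest located minimum. For the saddle point the calculation arrives at a barrier in electronic energy above the reactant at its lowest located minimum at ωB97M-V/def2-TZVP//B3LYP-D3(BJ)/def2-SVP in the gas phase that comes to 20.6 kcal/mol. The blind forecast of 21.0 kcal/mol for the barrier in electronic energy above the reactant at its lowest located minimum at ωB97M-V/def2-TZVP//B3LYP-D3(BJ)/def2-SVP in the gas phase lies 0.4 kcal/mol over the calculated value and counts as a hit.

Zero-point energy is the vibrational energy that a molecule retains even in its lowest state. Next comes a barrier in electronic energy with zero-point energy above the reactant at its lowest located minimum at ωB97M-V/def2-TZVP//B3LYP-D3(BJ)/def2-SVP in the gas phase that comes to 19.7 kcal/mol. Going from electronic energy to electronic energy with zero-point energy at B3LYP-D3(BJ)/def2-SVP in the gas phase moves the barrier, counted from the reactant at its lowest located minimum, by 0.9 kcal/mol, which counts as about the same. Enthalpy is the next kind, with a barrier in enthalpy above the reactant at its lowest located minimum at ωB97M-V/def2-TZVP//B3LYP-D3(BJ)/def2-SVP in the gas phase that comes to 19.5 kcal/mol. Going from electronic energy to enthalpy at B3LYP-D3(BJ)/def2-SVP in the gas phase lowers the barrier, counted from the reactant at its lowest located minimum, by 1.1 kcal/mol. Free energy then enters, with a barrier in free energy (harmonic, 1 atm) above the reactant at its lowest located minimum at ωB97M-V/def2-TZVP//B3LYP-D3(BJ)/def2-SVP in the gas phase that comes to 19.8 kcal/mol. Going from electronic energy to free energy (harmonic, 1 atm) at B3LYP-D3(BJ)/def2-SVP in the gas phase moves the barrier, counted from the reactant at its lowest located minimum, by 0.8 kcal/mol, which counts as about the same. The treatment of the low modes comes next, with a barrier in free energy (low modes after Grimme, 1 atm) above the reactant at its lowest located minimum at ωB97M-V/def2-TZVP//B3LYP-D3(BJ)/def2-SVP in the gas phase that comes to 19.8 kcal/mol. The standard state is a further term, with a barrier in free energy (harmonic, 1 M) above the reactant at its lowest located minimum at ωB97M-V/def2-TZVP//B3LYP-D3(BJ)/def2-SVP in the gas phase that comes to 19.8 kcal/mol. The last variant has a barrier in free energy (low modes after Grimme, 1 M) above the reactant at its lowest located minimum at ωB97M-V/def2-TZVP//B3LYP-D3(BJ)/def2-SVP in the gas phase that comes to 19.8 kcal/mol.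

Every barrier so far shares one starting point. A second starting point gives a barrier in electronic energy above the minimum at the reactant end of the path at ωB97M-V/def2-TZVP//B3LYP-D3(BJ)/def2-SVP in the gas phase that comes to 18.5 kcal/mol.

The step ends with a -24.1 kcal/mol reaction energy in electronic energy between the minima at the two ends of the path at ωB97M-V/def2-TZVP//B3LYP-D3(BJ)/def2-SVP in the gas phase. The calculation also holds a -19.0 kcal/mol reaction energy in electronic energy between the minima at the two ends of the path at B3LYP-D3(BJ)/def2-SVP in the gas phase. The step further has a -22.7 kcal/mol reaction energy in electronic energy between the separate, relaxed molecules of the two sides at ωB97M-V/def2-TZVP//B3LYP-D3(BJ)/def2-SVP in the gas phase. The blind forecast of -20.0 kcal/mol for the reaction energy in electronic energy between the separate, relaxed molecules of the two sides at ωB97M-V/def2-TZVP//B3LYP-D3(BJ)/def2-SVP in the gas phase lies 2.7 kcal/mol over the calculated value.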